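Which bonds have to be made and broken in `c1cn[n:2][c:7]([N:9]=[N+:8]=[N-:1])c1>>c1cn[n:2]2[n:1][n:8][n:9][c:7]2c1`? The step drawn here, read from left to right, is an azide-tetrazole ring closure. N2-N1 forms as the one new bond on the product side. No bond is gone from the drawing. On the left stands an azidopyridazine: a six-membered ring of four carbons and two adjacent nitrogens, one of them N2, with the azide group on the ring carbon C7 next to N2. That group is an open chain of three nitrogens, joined to C7 through N9, with N8 in the middle carrying the formal positive charge and the end atom N1 the formal negative charge. N2 bears neither hydrogen nor substituent. On the right stands a fused bicycle with every atom formally neutral: a five-membered ring of N2, N1, N8, N9 and C7 shares the N2-C7 bond with the six-membered ring. By reaction energy is meant the difference between the reactant and the product, each at its lowest located minimum; the energies are electronic, in the gas phase; the geometries come from B3LYP-D3(BJ)/def2-SVP and stay the same at both levels. At B3LYP-D3(BJ)/def2-SVP this step's reaction energy is -5.4 kcal/mol; at ωB97M-V/def2-TZVP it is -10.5 kcal/mol: the reaction energy shifts by -5.1 kcal/mol. Over 401 counted steps of this class, the shift has a median of -5.7 kcal/mol, eight of ten from -6.2 kcal/mol to -5.1 kcal/mol; this step is among those counted and lies at the upper end of that span. With a further step of this class in hand, the estimate of the reaction energy at ωB97M-V/def2-TZVP is the value at B3LYP-D3(BJ)/def2-SVP less 5.7 kcal/mol; 0.6 kcal/mol is the margin, as far as that span reaches from the median; the margin tells how well the one level can stand in for the other in this class, not how accurate either is. For this step the rule yields -5.4 kcal/mol less 5.7 kcal/mol, that is -11.1 kcal/mol, against -10.5 kcal/mol at ωB97M-V/def2-TZVP, a gap of 0.6 kcal/mol, inside the margin.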